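On the left of `CC(=O)[C:3](C)=[N+:9]=[N-:4].CC[CH:5]=[S:7]>>CC[C@H:5]1[N:4]=[N:9][C@@:3](C)(C(C)=O)[S:7]1`, C3 bears a methyl group and an acetyl group and is bonded to N9, which is bonded in turn to the terminal N4; in the other partner, C5 bears an ethyl group and a hydrogen and is double-bonded to S7. As drawn, from left to right, this step is a 1,3-dipolar cycloaddition of a diazo compound to a thiocarbonyl group. Two bonds form, C3-S7 and N4-C5. C3-N9 drops to a single bond, and S7-C5 drops to a single bond. The product holds a five-membered ring. In the transition state the reacting atoms form a ring of five atoms, and the arrangement at the carbonyl group on C3 is s-cis.

How high is the barrier of this step, and what does that height depend on? Which kind of energy is quoted, and from which starting point is it counted?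

Here the level is ωB97M-V/def2-TZVP//B3LYP-D3(BJ)/def2-SVP in the gas phase, energies are told in electronic energy and a barrier is measured from the separated molecules, save where something else is named. The step has a barrier of 5.1 kcal/mol at ωB97M-V/def2-TZVP//B3LYP-D3(BJ)/def2-SVP in the gas phase, in electronic energy, above the separated molecules. Zero-point energy comes in next, and the step then has a barrier of 6.7 kcal/mol at ωB97M-V/def2-TZVP//B3LYP-D3(BJ)/def2-SVP in the gas phase, in electronic energy with zero-point energy, above the separated molecules. At B3LYP-D3(BJ)/def2-SVP in the gas phase, electronic energy with zero-point energy in place of electronic energy raises the barrier, counted from the separated molecules, by 1.6 kcal/mol.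

The enthalpy of activation is the enthalpy of the transition state minus the enthalpy of the starting point of the count. The corresponding value is a barrier of 6.0 kcal/mol at ωB97M-V/def2-TZVP//B3LYP-D3(BJ)/def2-SVP in the gas phase, in enthalpy, above the separated molecules. At B3LYP-D3(BJ)/def2-SVP in the gas phase, enthalpy in place of electronic energy moves the barrier, counted from the separated molecules, by 0.9 kcal/mol: the two values count as about the same.

Free energy is the next kind, and the calculation arrives at a barrier of 20.6 kcal/mol at ωB97M-V/def2-TZVP//B3LYP-D3(BJ)/def2-SVP in the gas phase, in free energy (harmonic, 1 atm), above the separated molecules. At B3LYP-D3(BJ)/def2-SVP in the gas phase, free energy (harmonic, 1 atm) in place of electronic energy raises the barrier, counted from the separated molecules, by 15.5 kcal/mol. The treatment of the low modes comes after that, with a barrier of 20.8 kcal/mol at ωB97M-V/def2-TZVP//B3LYP-D3(BJ)/def2-SVP in the gas phase, in free energy (low modes after Grimme, 1 atm), above the separated molecules. The standard state is the remaining choice in the free energy: the two values are a barrier of 18.7 kcal/mol at ωB97M-V/def2-TZVP//B3LYP-D3(BJ)/def2-SVP in the gas phase, in free energy (harmonic, 1 M), above the separated molecules and a barrier of 18.9 kcal/mol at ωB97M-V/def2-TZVP//B3LYP-D3(BJ)/def2-SVP in the gas phase, in free energy (low modes after Grimme, 1 M), above the separated molecules.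

From where is the climb counted? The two partners can be taken as separated molecules or as the complex that they form. Counted from the complex of the two partners the barrier in electronic energy at B3LYP-D3(BJ)/def2-SVP in the gas phase is 7.8 kcal/mol higher than counted from the separated molecules. The depth of the complex is no sharp number here: in a double-zeta basis close partners borrow each other's basis functions, and that lowers both the complex and the transition state by a few kcal/mol against the separated molecules. On that count, the step has a barrier of 11.5 kcal/mol at ωB97M-V/def2-TZVP//B3LYP-D3(BJ)/def2-SVP in the gas phase, in electronic energy, above the complex of the two partners. The free-energy count from the same complex comes to a barrier of 15.6 kcal/mol at ωB97M-V/def2-TZVP//B3LYP-D3(BJ)/def2-SVP in the gas phase, in free energy (harmonic, 1 atm), above the complex of the two partners.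

Where does the step lead? The path closes with a reaction energy of -23.4 kcal/mol at ωB97M-V/def2-TZVP//B3LYP-D3(BJ)/def2-SVP in the gas phase, in electronic energy, between the minima at the two ends of the path. The step also has a reaction energy of -15.9 kcal/mol at B3LYP-D3(BJ)/def2-SVP in the gas phase, in electronic energy, between the minima at the two ends of the path.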